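`C(C#Cc1nn(c2ncnc(N)c12)C[C@H]1N(CCC1)C(=O)[CH:2]=[CH2:5])Oc1ccccc1.C[CH:9]C`

How far apart do C5 and C9 stand at the saddle point of this step? The reaction as drawn is `C(C#Cc1nn(c2ncnc(N)c12)C[C@H]1N(CCC1)C(=O)[CH:2]=[CH2:5])Oc1ccccc1.C[CH:9]C>>C(Oc1ccccc1)C#Cc1nn(C[C@@H]2CCCN2C([CH:2][CH2:5][CH:9](C)C)=O)c2ncnc(N)c21`. The drawing shows an attack of a carbon radical at the unsubstituted end of an alkene that bears a carbonyl group.

What can the drawing alone settle? C9 is the radical carbon of the isopropyl radical, and it carries one hydrogen and two methyl groups. C5 is the alkene carbon with two hydrogens. C2, its neighbour, carries one hydrogen and the carbonyl group. The carbonyl carbon is bonded to the nitrogen of a five-membered ring. One bond forms, C5-C9, and none breaks as drawn. C5-C2 falls to a single bond, and in the product the radical centre stands on C2.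

The drawing leaves the geometry open. Does C5-C2 in the transition state stay near its length in the reactant, or near its length in the product? To judge that, the three structures belong side by side: the calculation gives C5-C2 of length 1.33 Å at the reactant end, a C5-C2 distance of 1.35 Å at the transition state and a C5-C2 distance of 1.48 Å at the path's end. Back to the opening question: the computed saddle point has a C5-C9 separation of 2.32 Å at the saddle, and the product has C5-C9 measuring 1.55 Å at the end of the path.

A sceptic then asks what each energy refers to. For the numbers that come next, the measure is gas-phase electronic energy, from the partners' complex. The neural network potential OrbMol v2 supplied energies and structures.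

How large is the barrier? This addition has a 3.2 kcal/mol barrier. And where does the step finish? The calculation assigns it a reaction energy of -28.7 kcal/mol, from one end of the path to the other. Only one starting arrangement and conformer of the partners was followed. The potential stands in for ωB97M-V/def2-TZVPD.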